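A: What did the forecaster have in front of it? The drawn structures, the list of bonds that change, and the question. No number of any calculation. The reactant is `CC(C)(O)[C@H](N)C(N)=O`, and the products are `CC(C)=CN` and `NC(=O)O`.

B: Give me the labels before anything else.

A: `C[C:3](C)([OH:8])[C@H:5](N)[C:2](N)=O>>C[C:3](C)=[CH:5]N.N[C:2](=O)[OH:8]`. O8 is the hydroxyl oxygen on C3, which also bears two methyl groups. C5 carries an amino group and sits between C3 and the amide carbon C2. C2-O8 forms, C5-C2 breaks, C3-O8 breaks. The reacting atoms C3, C5, C2 and O8 form a ring of four atoms at the transition state.

B: And what did the forecaster make of a ring like that?

A: The forecaster reasoned that a four-centre process is electronically unfavourable, so the barrier should be high. It reasoned that three features would bring the barrier down somewhat. C3 is tertiary and could carry cationic character as the hydroxyl group leaves. The amino group on C5 was expected to support the developing double bond. The carbon C2 was thought to be electrophilic, though the forecaster judged that the amide nitrogen would weaken this.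

B: The geometry?

A: The forecaster expected C3-O8 to be strongly stretched, because it pictured heterolysis at the tertiary centre as the leading event. It expected C5-C2 to be stretched only partly, because the acyl carbon should become nearly tetrahedral before releasing C5. Weighing a large stretch of one bond against a partial cleavage of the other, the forecaster judged that the transition state would be central.

The RGD1 data set reports no path followed from this saddle point at a DFT level; it assigned the saddle point to this reaction with a trained classifier. The saddle point and the energies are the set's: electronic energies at B3LYP-D3/TZVP in the gas phase, each side as the set optimised it, each molecule on its own. Ours, at B3LYP-D3(BJ)/def2-SVP on the set's geometries, are the bond orders (Wiberg, IAO basis) and the IAO charges.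

B: Then the breaking bonds, one at a time.

A: The optimised saddle point has C3-O8 at 1.98 Å at the transition state. On that distance, the forecast of 2.10 Å for C3-O8 came out 0.12 Å too long, which counts as a hit.

B: And the carbon-carbon bond?

A: The same structure shows C5-C2 at 1.87 Å. The forecast of 1.75 Å for C5-C2 came out 0.12 Å too short, which counts as a hit.

B: What about the new bond to oxygen?

A: It stands as C2-O8 at 1.64 Å, with a bond order of 0.60 for C2-O8.

B: How do the two breaking bonds compare in bond order?

A: In the calculation the bond order of C5-C2 at the transition state, 0.53, is larger than that of C3-O8, 0.34. As shares of change, C3-O8 has made 64% of its change in bond order at the transition state, and C5-C2 has made 43% of its change in bond order.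

B: And C3-C5?

A: It carries a bond order of 1.22 for C3-C5.

B: Now the energies. What separates the two sides?

A: The calculation gives a reaction energy that comes to 18.2 kcal/mol. For the way back there is a reverse barrier above the separate products that comes to 53.9 kcal/mol.

B: And forward?

A: The computed result is a barrier above the reactant that comes to 72.0 kcal/mol. The blind forecast of 62.0 kcal/mol for the barrier came out 10.0 kcal/mol too low.

B: Where does the saddle point stand overall?

A: Over the bonds, on average the three forming and breaking bonds stand at 55% of their change in bond order at the transition state. As to its position, the blind forecast that the transition state would be central holds: the saddle point is central.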